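How does the step `C[Si](C)(C)[C:7](=[CH:1]/[CH3:2])/[CH:3]=[CH:6]/F>>C[Si](C)(C)/[C:7]([CH:1]=[CH2:2])=[CH:3]/[CH2:6]F` run, from the bonds that change to the height of its barrier?

In the reactant `[CH3:2]/[CH:1]=[C:7](\[CH:3]=[CH:6]\F)[Si](C)(C)C`, C2 is a methyl carbon that carries H2 and is joined by a single bond to C1. C1 is joined by a double bond to C7, and C7 bears the trimethylsilyl group. C7 is joined by a single bond to C3, and C3 is joined by a double bond to C6, the carbon that carries the fluorine. The drawing asks for two changes at H2: H2-C6 forms and H2-C2 breaks. In the drawn product C2-C1 rises to a double bond, as does C7-C3, while C1-C7 and C3-C6 each drop to a single bond. As drawn, from left to right, this step is a [1,5]-sigmatropic hydrogen shift.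

From the structures alone, the forecaster reasoned that the migration would be one event with no intermediate, so the path should run in one stage. The forecaster thought that the trimethylsilyl group on C7 should leave that mechanism unaltered. It reasoned that the two bonds at H2 would change together, coupled through one reorganisation of the pi system. The forecaster argued that the fluorine would lose its conjugation once C6 became saturated, and that a step roughly balanced in energy would keep the transition state near the midpoint. For the height, the forecaster judged that the fluorine would make C6 less willing to take up a hydrogen, and that this would raise the barrier.

Now to the calculation. What follows is electronic energy at B3LYP-D3(BJ)/def2-SVP in the gas phase, with each barrier counted from the minimum at the reactant end of the path, wherever nothing else is named. Bond orders are Wiberg bond orders in the IAO basis.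

The bonds to watch along the path are H2-C2 and H2-C6: once 24% of the stretch of the path in which the bonds change lies behind, the electronic energy at B3LYP-D3(BJ)/def2-SVP in the gas phase has come to 22.3 kcal/mol above the minimum at the reactant end of the path; H2-C6 measures 1.80 Å (bond order 0.11), H2-C2 measures 1.13 Å (0.83).

Where does the transition state lie? The transition state lies at 52% of the stretch of the path in which the bonds change.

H2 is again the atom to look at: once 52% of the stretch of the path in which the bonds change lies behind, the electronic energy at B3LYP-D3(BJ)/def2-SVP in the gas phase has come to 33.8 kcal/mol above the minimum at the reactant end of the path; H2-C6 measures 1.43 Å (bond order 0.46), H2-C2 measures 1.43 Å (0.46).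

The path goes on beyond the point at 52% of that stretch: the energy there is still 29.7 kcal/mol above the minimum at the product end of the path. The calculation finds a reaction energy that comes to 4.1 kcal/mol in electronic energy between the minima at the two ends of the path at B3LYP-D3(BJ)/def2-SVP in the gas phase.

How high is the barrier? The calculation arrives at a barrier of 37.3 kcal/mol in electronic energy above the minimum at the reactant end of the path at ωB97M-V/def2-TZVP//B3LYP-D3(BJ)/def2-SVP in the gas phase. The geometry's own level gives a barrier of 33.8 kcal/mol in electronic energy above the minimum at the reactant end of the path at B3LYP-D3(BJ)/def2-SVP in the gas phase. The blind forecast of 36.0 kcal/mol for the barrier in electronic energy above the minimum at the reactant end of the path at B3LYP-D3(BJ)/def2-SVP in the gas phase was 2.2 kcal/mol too high.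

Do H2-C2 and H2-C6 change together or one after the other? At the transition state, H2-C2 and H2-C6 are about equally far along. Along the stretch, H2-C2 has made half of its change by 51% of the stretch of the path in which the bonds change, and H2-C6 has made half of its change by 53% of that stretch. On the sequence, the blind forecast that the two bonds would change together along the path is left without a verdict here.

For the place of the transition state, the blind forecast that the transition state would be central holds: the two forming and breaking bonds have made 51% of their change in bond order at the transition state, on average: by that measure (under 40% early, over 60% late) it is central; where it lies on the way, in per cent of the stretch, is another measure.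

The blind forecast that the path would run in one stage holds: the path has a single stage.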